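The bonds that have to be made and broken are read from `COC(=O)[C@]1(Br)C[C@H:4]2[CH:2]=[CH:5][C@@H:9]1[C:1](=O)[O:7]2>>O=[C:1]=[O:7].COC(=O)[C@]1(Br)C[CH:4]=[CH:2][CH:5]=[CH:9]1`: C9-C1 and C4-O7 break, and no pair of atoms that stands apart in the reactant is joined in the products. The step drawn here, read from left to right, is a retro-Diels-Alder loss of carbon dioxide from the bicyclic adduct of a 2-pyrone and an alkene.

The reactant, `COC(=O)[C@]1(Br)C[C@H:4]2[CH:2]=[CH:5][C@@H:9]1[C:1](=O)[O:7]2`, is a bicyclic molecule with C4 and C9 as its bridgeheads, linked by three bridges of two atoms each. One bridge is the lactone unit, in which C1 carries the carbonyl oxygen and is bonded to O7. Another is the double bond C5-C2. The third consists of a methylene group and a quaternary carbon that bears the bromine and the methyl ester group. That quaternary carbon is bonded to C9, and the methylene group to C4.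

Two molecules stand on the product side. Carbon dioxide, `O=[C:1]=[O:7]`, contains C1 and O7, and O7-C1 rises to a double bond. The other product, `COC(=O)[C@@]1(Br)[CH:9]=[CH:5][CH:2]=[CH:4]C1`, is a cyclohexadiene, a six-membered ring of carbon atoms with two double bonds. In this diene C9-C5 and C2-C4 each rise to a double bond, and C5-C2 drops to a single bond. Both C4 and C9 are stereocentres in the reactant and alkene carbons in the diene, each with one hydrogen.

Each reaction energy is the difference between the separate, relaxed molecules of the two sides: what the product side has, less what the reactant side has; in this class one molecule becomes two; the geometries, the harmonic frequencies and the energies all come from one level, B3LYP-D3(BJ)/def2-SVP in the gas phase. In electronic energy the reaction energy is -7.7 kcal/mol, with zero-point energy -11.3 kcal/mol: this step's correction comes to -3.6 kcal/mol. The correction is a change in zero-point energy, the energy that every vibration keeps even at absolute zero: one molecule ends as two, so some vibrations have turned into free motion, and the product side holds less zero-point energy. Over all 8,144 computed steps in which one molecule becomes two, whatever their class, none larger than 24 non-hydrogen atoms, the middle one of the corrections is -3.8 kcal/mol; four in five stay between -5.0 kcal/mol and -2.4 kcal/mol; without a class to go by, the estimate is the electronic reaction energy less 3.8 kcal/mol, give or take 1.4 kcal/mol. In this class by itself 384 steps are counted: a median correction of -3.6 kcal/mol, with four in five from -3.8 kcal/mol to -3.1 kcal/mol; this step's own correction lies inside that range. Knowing the class sharpens the estimate: take 3.6 kcal/mol off the electronic reaction energy of a further step to reach the one with zero-point energy, margin 0.5 kcal/mol, that range's farthest reach from its median; it is the correction's spread that the margin measures: how accurate the reaction energy is at this level is another matter. The coarser rule, worked on this step, gives -11.5 kcal/mol where the calculation has -11.3 kcal/mol: 0.2 kcal/mol apart, inside the coarser rule's margin of 1.4 kcal/mol. The class's rule on this step: -7.7 kcal/mol less 3.6 kcal/mol gives -11.3 kcal/mol, which is the computed value to the tenth; here the class's rule comes nearer.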